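`CC(C)[C:6]#[N+:3][O-:7].CCS(=O)(=O)[C:8]#[N:9]`

Reminder to self on what one saddle point can be quoted as. The isopropyl group sits on C6, and C6 is triple-bonded to N3. N3 carries a formal positive charge and holds O7, which carries a formal negative one. On the other partner, the ethylsulfonyl group sits on C8, and C8 is triple-bonded to N9. The whole step as drawn: `CC(C)[C:6]#[N+:3][O-:7].CCS(=O)(=O)[C:8]#[N:9]>>CCS(=O)(=O)[c:8]1[o:7][n:3][c:6](C(C)C)[n:9]1`. Reading across, C6-N9 forms and O7-C8 forms, so a ring closes from O7, N3, C6, N9 and C8, and each carbon keeps its group. The step drawn here, read from left to right, is a 1,3-dipolar cycloaddition of a nitrile oxide to a cyano group.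

Open points for these notes. How high is the barrier, and from where is it counted? How much does the figure move with the method on fixed structures? What does a continuum solvent do to it? Where does the step end up?

The convention comes now: what follows is electronic energy at ωB97M-V/def2-TZVP on geometries from B3LYP-D3(BJ)/def2-SVP in the gas phase, with each barrier counted from the separated molecules, wherever nothing else is named. On this footing the step has a 6.9 kcal/mol barrier at ωB97M-V/def2-TZVP//B3LYP-D3(BJ)/def2-SVP in the gas phase, in electronic energy, above the separated molecules. How high is the same saddle point from the complex that the partners form? The calculation has a 15.6 kcal/mol barrier at ωB97M-V/def2-TZVP//B3LYP-D3(BJ)/def2-SVP in the gas phase, in electronic energy, above the complex of the two partners. The distance between the two zeros also has its own figure, on the structures as optimised. Counted from the complex of the two partners the barrier in electronic energy at B3LYP-D3(BJ)/def2-SVP in the gas phase is 10.9 kcal/mol higher than counted from the separated molecules. The depth of the complex is no sharp number here: in a double-zeta basis close partners borrow each other's basis functions, and that lowers both the complex and the transition state by a few kcal/mol against the separated molecules.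

That settles the starting point, so on to the method. The structures stay fixed from here on. One set of structures, the saddle point and the minima on both sides as optimised at B3LYP-D3(BJ)/def2-SVP, gives a barrier in electronic energy above the separated molecules in the gas phase of 2.5 kcal/mol at B3LYP-D3(BJ)/def2-SVP, 7.8 kcal/mol at B3LYP/6-31G(d), 6.3 kcal/mol at B3LYP-D3(BJ)/def2-TZVP, 5.9 kcal/mol at M06-2X/6-31G(d) and 6.9 kcal/mol at ωB97M-V/def2-TZVP. Now the shifts, one at a time, each against the level of the geometries. Set against B3LYP-D3(BJ)/def2-SVP, B3LYP/6-31G(d)//B3LYP-D3(BJ)/def2-SVP raises the barrier, counted from the separated molecules, by 5.3 kcal/mol; both barriers are in electronic energy in the gas phase. Next in line: set against B3LYP-D3(BJ)/def2-SVP, B3LYP-D3(BJ)/def2-TZVP//B3LYP-D3(BJ)/def2-SVP raises the barrier, counted from the separated molecules, by 3.8 kcal/mol; both barriers are in electronic energy in the gas phase. And the third: set against B3LYP-D3(BJ)/def2-SVP, M06-2X/6-31G(d)//B3LYP-D3(BJ)/def2-SVP raises the barrier, counted from the separated molecules, by 3.4 kcal/mol; both barriers are in electronic energy in the gas phase.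

Solvent goes last, with two continuum models for each of two solvents. At B3LYP-D3(BJ)/def2-SVP, in electronic energy, a conductor-like polarizable continuum model of acetonitrile in place of the gas phase raises the barrier, counted from the separated molecules, by 4.2 kcal/mol, and at B3LYP-D3(BJ)/def2-SVP, in electronic energy, the SMD (solvation model based on density) continuum model of acetonitrile in place of the gas phase raises the barrier, counted from the separated molecules, by 3.2 kcal/mol. Now the second solvent. At B3LYP-D3(BJ)/def2-SVP, in electronic energy, a conductor-like polarizable continuum model of toluene in place of the gas phase raises the barrier, counted from the separated molecules, by 2.2 kcal/mol, and at B3LYP-D3(BJ)/def2-SVP, in electronic energy, the SMD (solvation model based on density) continuum model of toluene in place of the gas phase raises the barrier, counted from the separated molecules, by 1.8 kcal/mol.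

Where does the step lead, once the ring has closed? The step shows a reaction energy of -48.1 kcal/mol at B3LYP-D3(BJ)/def2-SVP in the gas phase, in electronic energy, between the minima at the two ends of the path. It also has a reaction energy of -53.2 kcal/mol at ωB97M-V/def2-TZVP//B3LYP-D3(BJ)/def2-SVP in the gas phase, in electronic energy, between the minima at the two ends of the path.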